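What happens when `C#[N+][CH2-]` meets `CC(=O)C1=CC(=O)C=CC1=O`, and how high is the barrier of that step?

Start with the groups on the atoms that react. In `[CH:5]#[N+:4][CH2-:9]` a chain of three atoms carries the formal charges: C5 is a terminal carbon with one hydrogen and a triple bond to N4, N4 bears the positive charge, and C9 is a methylene end with the negative charge, joined to N4 by a single bond. In `CC(=O)C1=CC(=O)[CH:1]=[CH:6]C1=O` a six-membered ring holds two ring carbonyl groups and two carbon-carbon double bonds. One of these double bonds starts at the ring carbon that bears the acetyl group. The other is C6-C1, and each of its carbons carries one hydrogen and no further substituent. C6 is bonded to the ring carbonyl carbon that stands next to the acetyl-bearing carbon, and C1 is bonded to the other ring carbonyl carbon.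

The step as drawn is `[CH:5]#[N+:4][CH2-:9].CC(=O)C1=CC(=O)[CH:1]=[CH:6]C1=O>>CC(=O)C1=CC(=O)[C@H:1]2[CH2:9][N:4]=[CH:5][C@H:6]2C1=O`. The two ends of the chain attach to two of the hydrogen-bearing alkene carbons of the ring: C5-C6 forms and C9-C1 forms. Two bonds form, and none is marked as breaking. C6-C1 drops to a single bond. The triple bond of the chain appears as a double bond in the product, and the formal charges are gone. The product has a five-membered ring of C1, C9, N4, C5 and C6, fused to the six-membered ring through C1 and C6. The acetyl group, the two ring carbonyl groups and the remaining ring double bond stay as they were drawn. C1 and C6 each keep their hydrogen and are now stereocentres.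

That leaves the height of the barrier for this step.

Energies are electronic, at B3LYP-D3(BJ)/def2-SVP; the barrier is counted from the complex of the two partners; each number in a solvent rests on single points at the gas-phase geometries and is set against the gas phase; 0.5 kcal/mol or less counts as about the same. The calculation gives a barrier of 5.1 kcal/mol in the gas phase. Acetonitrile lowers the barrier by 2.5 kcal/mol in the conductor-like model and lowers it by 2.5 kcal/mol in SMD. Toluene lowers the barrier by 1.3 kcal/mol in the conductor-like model and lowers it by 1.2 kcal/mol in SMD. In the conductor-like model the barrier comes out 1.2 kcal/mol lower in acetonitrile than in toluene. The charges are IAO charges. The labelled atoms are the terminal carbon C5, the nitrogen N4 and the methylene carbon C9 of the chain, with the ring carbons C1 and C6, where C5-C6 and C9-C1 form and C6-C1 drops to a single bond. At the transition state the labelled atoms bear about as much charge, signs aside, as at the reactant end of the path. In every 100 steps computed alike whose labelled atoms bear about as much charge, signs aside, at the transition state, acetonitrile in the conductor-like model lowers the barrier in 51, raises it in 16 and leaves it about the same in 33: this step belongs to the 51 with the lower barrier; in SMD acetonitrile lowers this step's barrier.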